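The reaction as drawn is `C[C:6]1=[CH:3][CH2:8][CH2:12][CH:4]=[C:13]1F.[CH2:11]=[CH2:1]>>C[c:6]1[cH:3][cH:8][cH:12][cH:4][c:13]1F.[CH3:11][CH3:1]`. On the left, H8 sits on C8 and H12 on C12, and these two ring carbons are bonded to each other. C8 is joined to C3 and C12 to C4, and each of those two neighbours carries one hydrogen and belongs to a ring double bond. One double bond runs from C3 to C6, the other from C4 to C13. The methyl group stands on C6 and the fluorine on C13.

As drawn, from left to right, this step is a transfer of two hydrogens from a dihydroarene to an alkene, drawn as one step. Partner A is `C[C:6]1=[CH:3][CH2:8][CH2:12][CH:4]=[C:13]1F`, which bears H12, C3, C4, H8, C6, C8, C12 and C13, and partner B is `[CH2:11]=[CH2:1]`, which bears C1 and C11. Two bonds have to form, H8-C11 and H12-C1, and two have to break, H8-C8 and C12-H12. The C11-C1 double bond drops to a single bond. The products are `Cc1ccccc1F` and `CC`.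

Do the two hydrogens cross in one motion, or one at a time? Where on the path does the top lie? Which partner gives electrons? And what does the exchange cost?

The optimised structure at the top of the path has H8-C11 at 1.46 Å and H12-C1 at 1.47 Å and H8-C8 at 1.30 Å and C12-H12 at 1.29 Å at the transition state. The two bonds on the ring start with an H8-C8 distance of 1.11 Å at the reactant end of the path and a C12-H12 distance of 1.10 Å. The two new bonds finish with an H8-C11 distance of 1.10 Å at the product end of the path and an H12-C1 distance of 1.10 Å. This structure carries a single imaginary frequency of 1446i cm-1.

Now for the bond orders. The charges are IAO charges and the bond orders are of Wiberg's kind, in the IAO basis, at B3LYP-D3(BJ)/def2-SVP. Along the path H8-C11 and H12-C1 change together, and along the path H8-C8 and C12-H12 change together. Along the path the bonds change in one stage. In the calculation, on average the four forming and breaking bonds stand at 40% of their change in bond order at the transition state, and the transition state is central.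

Turning to the electrons, the frontier orbitals come first: the gap from the HOMO of partner B to the LUMO of partner A at B3LYP-D3(BJ)/def2-SVP, 6.7 eV, is larger than the gap from the HOMO of partner A to the LUMO of partner B at B3LYP-D3(BJ)/def2-SVP, 6.0 eV. On the ring, C8 starts with a charge of -0.24 e on C8 at the reactant end of the path and arrives at a charge of -0.20 e on C8 at the transition state. On the other partner, C11 starts with a charge of -0.28 e on C11 at the reactant end of the path and arrives at a charge of -0.33 e on C11 at the transition state.

That leaves the cost. Unless something else is named, barriers are counted from the complex of the two partners and given in electronic energy, in the gas phase, at ωB97X-D/def2-TZVP//B3LYP-D3(BJ)/def2-SVP. The calculation puts the climb at a 34.4 kcal/mol barrier in electronic energy above the complex of the two partners at ωB97X-D/def2-TZVP//B3LYP-D3(BJ)/def2-SVP in the gas phase.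

What does it take to bend each partner into shape? Here the electronic distortion energy of partner A at B3LYP-D3(BJ)/def2-SVP in the gas phase, 32.1 kcal/mol, is larger than that of partner B, 10.5 kcal/mol. Set against this bending is an electronic interaction energy of -19.1 kcal/mol between the two distorted partners at the transition state at B3LYP-D3(BJ)/def2-SVP in the gas phase.

And where does the step end? It closes with a -41.6 kcal/mol reaction energy in electronic energy between the minima at the two ends of the path at ωB97X-D/def2-TZVP//B3LYP-D3(BJ)/def2-SVP in the gas phase.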